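`[N-:6]=[N+:2]=[O:4].C[C:7]#[C:8]c1cccc(F)c1`

Which bonds have to be made and which broken, among O4, C8, N6 and C7, in going across `[N-:6]=[N+:2]=[O:4].C[C:7]#[C:8]c1cccc(F)c1>>C[c:7]1[n:6][n:2][o:4][c:8]1-c1cccc(F)c1`?

The step drawn here, read from left to right, is a 1,3-dipolar cycloaddition of nitrous oxide to an alkyne.

Two bonds are new on the product side: O4-C8 forms and N6-C7 forms. As drawn, no bond is gone outright.

What are the two molecules on the left? The first, `[N-:6]=[N+:2]=[O:4]`, is a chain of three atoms with N2 in the middle. Double bonds join N6 to N2 and N2 to O4. N6 carries the formal negative charge and N2 the formal positive one. The second, `C[C:7]#[C:8]c1cccc(F)c1`, is an alkyne with its triple bond between C7 and C8.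

What sits at the two alkyne carbons? C7 bears a methyl group. C8 bears a phenyl ring, and that ring has a fluorine atom meta to the point where C8 is attached.

What stands on the right? The product `C[c:7]1[n:6][n:2][o:4][c:8]1-c1cccc(F)c1` is one molecule, with a ring of five atoms that runs C7, N6, N2, O4, C8 and back to C7. The triple bond of the left side is gone, and C8-C7 is a ring bond. The formal charges of the left side are gone as well.

One set of geometries, optimised at B3LYP-D3(BJ)/def2-SVP, serves both levels; a reaction energy is the difference between the separate, relaxed molecules of the two sides; electronic energies in the gas phase are used throughout.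

For this step the calculation gives a reaction energy of -38.2 kcal/mol at B3LYP/def2-SVP and of -43.6 kcal/mol at B3LYP-D3(BJ)/def2-SVP, a shift of -5.4 kcal/mol.

In this class, with 119 steps counted, the same change of level shifts the reaction energy by -4.3 kcal/mol in the median, by -6.0 kcal/mol to -3.9 kcal/mol in eight of ten; this step, one of those counted, lies inside that span.

For a further step of this class, the reaction energy at B3LYP-D3(BJ)/def2-SVP is estimated as the one at B3LYP/def2-SVP less 4.3 kcal/mol, give or take 1.7 kcal/mol, that span's farthest reach from its median; what the margin covers is the shift's spread among the counted steps, not the error of either level.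

Applied to this step, the rule turns -38.2 kcal/mol into -42.5 kcal/mol (less 4.3 kcal/mol), against -43.6 kcal/mol at B3LYP-D3(BJ)/def2-SVP; the two values lie 1.1 kcal/mol apart, inside the margin; the rule aside, 5.4 kcal/mol separates the value at B3LYP/def2-SVP from the value at B3LYP-D3(BJ)/def2-SVP.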